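In `O=[N+]([O-])c1cccc(-c2cc[c:5](-[c:4]3[n:6][o:8][c:1](=O)[o:9]3)s2)c1>>O=[C:1]=[O:8].O=[N+]([O-])c1cccc(-c2cc[c:5]([N:6]=[C:4]=[O:9])s2)c1`, one bond has to form, C5-N6, and three have to break: C5-C4, N6-O8 and C1-O9. The step drawn here, read from left to right, is a loss of carbon dioxide from a dioxazolone to an isocyanate (the Lossen type). The five-membered ring of the reactant holds C4, N6, O8, C1 and O9, and C1 also carries a carbonyl oxygen outside the ring. C4 is joined to C5 of the thiophene ring, whose other carbon next to sulfur bears the nitrophenyl group. C5 leaves C4 and takes up N6. O8 stays on C1, and O8-C1 rises to a double bond in the carbon dioxide that departs. O9 stays on C4, and C4-O9 rises to a double bond in the isocyanate group now standing on C5.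

The saddle point of this step and the minima on both sides were optimised at B3LYP-D3(BJ)/def2-SVP in the gas phase. Every other level named here is a single point on those geometries. How high is the barrier at the geometry's own level? How far does the number differ from level to level? What energy separates the two sides of the step?

Unless something else is named, barriers are counted from the reactant at its lowest located minimum and given in electronic energy, in the gas phase, at B3LYP-D3(BJ)/def2-SVP. The shifts come one functional after another, and within one functional one basis set after another. From B3LYP-D3(BJ)/def2-SVP to B3LYP/6-31G(d)//B3LYP-D3(BJ)/def2-SVP the barrier, counted from the reactant at its lowest located minimum, moves by 0.7 kcal/mol: the two values count as about the same; both barriers are in electronic energy in the gas phase. Two single points then share one functional and differ in basis set. With the first of this pair, from B3LYP-D3(BJ)/def2-SVP to M06-2X/6-311+G(d,p)//B3LYP-D3(BJ)/def2-SVP the barrier, counted from the reactant at its lowest located minimum, rises by 5.3 kcal/mol; both barriers are in electronic energy in the gas phase. With the second, from B3LYP-D3(BJ)/def2-SVP to M06-2X/def2-TZVP//B3LYP-D3(BJ)/def2-SVP the barrier, counted from the reactant at its lowest located minimum, rises by 8.1 kcal/mol; both barriers are in electronic energy in the gas phase. Two further levels remain. For the first of them, from B3LYP-D3(BJ)/def2-SVP to PBE0-D3(BJ)/def2-TZVP//B3LYP-D3(BJ)/def2-SVP the barrier, counted from the reactant at its lowest located minimum, rises by 4.9 kcal/mol; both barriers are in electronic energy in the gas phase. For the second, from B3LYP-D3(BJ)/def2-SVP to ωB97M-V/def2-TZVP//B3LYP-D3(BJ)/def2-SVP the barrier, counted from the reactant at its lowest located minimum, rises by 3.3 kcal/mol; both barriers are in electronic energy in the gas phase.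

Now the barriers themselves, in the same order of levels. In the calculation, the barrier in electronic energy above the reactant at its lowest located minimum in the gas phase, always with the saddle point and the minima on both sides as optimised at B3LYP-D3(BJ)/def2-SVP, comes to 40.7 kcal/mol at B3LYP-D3(BJ)/def2-SVP, 40.0 kcal/mol at B3LYP/6-31G(d), 46.0 kcal/mol at M06-2X/6-311+G(d,p), 48.8 kcal/mol at M06-2X/def2-TZVP, 45.6 kcal/mol at PBE0-D3(BJ)/def2-TZVP and 44.0 kcal/mol at ωB97M-V/def2-TZVP.

The last question concerns the whole step, from the reactant to carbon dioxide and the isocyanate. The series opens with a reaction energy that comes to -39.5 kcal/mol in electronic energy between the separate, relaxed molecules of the two sides at B3LYP-D3(BJ)/def2-SVP in the gas phase and continues with a reaction energy that comes to -37.4 kcal/mol in electronic energy between the separate, relaxed molecules of the two sides at B3LYP/6-31G(d)//B3LYP-D3(BJ)/def2-SVP in the gas phase. Next stand a reaction energy that comes to -39.9 kcal/mol in electronic energy between the separate, relaxed molecules of the two sides at M06-2X/6-311+G(d,p)//B3LYP-D3(BJ)/def2-SVP in the gas phase and a reaction energy that comes to -37.6 kcal/mol in electronic energy between the separate, relaxed molecules of the two sides at M06-2X/def2-TZVP//B3LYP-D3(BJ)/def2-SVP in the gas phase. The series closes with a reaction energy that comes to -34.6 kcal/mol in electronic energy between the separate, relaxed molecules of the two sides at PBE0-D3(BJ)/def2-TZVP//B3LYP-D3(BJ)/def2-SVP in the gas phase and a reaction energy that comes to -35.8 kcal/mol in electronic energy between the separate, relaxed molecules of the two sides at ωB97M-V/def2-TZVP//B3LYP-D3(BJ)/def2-SVP in the gas phase.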